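`FC(F)[C:2]#[N+:1][S-:5].C[C:3](C)=[N:9]C(F)(F)F`

The bonds that have to be made and broken between the labelled atoms C2, N1, S5, C3 and N9 are read from the reaction as drawn: `FC(F)[C:2]#[N+:1][S-:5].C[C:3](C)=[N:9]C(F)(F)F>>C[C:3]1(C)[S:5][N:1]=[C:2](C(F)F)[N:9]1C(F)(F)F`. The step drawn here, read from left to right, is a 1,3-dipolar cycloaddition of a nitrile sulfide to an imine. The nitrile sulfide is a chain of three atoms: C2 is triply bonded to N1, and N1 is bonded to S5, with a formal positive charge on N1 and a formal negative charge on S5. C2 bears a difluoromethyl group. In the imine, N9-C3 is the double bond; C3 bears two methyl groups, and N9 bears a trifluoromethyl group. The reacting ends of the nitrile sulfide are C2 and S5, those of the imine N9 and C3. Two bonds are new on the product side: C2-N9 joins the nitrile carbon to the imine nitrogen, and S5-C3 joins the sulfur to the imine carbon. What is gone is one bond from each multiple link: N9-C3 drops to a single bond, and C2-N1, triple on the left, is a double bond in the product. The product is a five-membered ring of S5, N1, C2, N9 and C3, and it carries no formal charges. The energies are electronic, in the gas phase; one set of geometries, optimised at B3LYP-D3(BJ)/def2-SVP, serves both levels; by reaction energy is meant the difference between the separate, relaxed molecules of the two sides. The reaction energy of this step is -43.0 kcal/mol at B3LYP-D3(BJ)/def2-SVP, -35.3 kcal/mol at B3LYP-D3(BJ)/def2-TZVP: a shift of +7.7 kcal/mol. In this class, with 69 steps counted, the same change of level shifts the reaction energy by +5.1 kcal/mol in the median, by +3.6 kcal/mol to +6.6 kcal/mol in eight of ten; this step is among those counted and lies over that span. With a further step of this class in hand, its reaction energy at B3LYP-D3(BJ)/def2-SVP plus 5.1 kcal/mol stands for the one at B3LYP-D3(BJ)/def2-TZVP, allowing 1.5 kcal/mol, as far as that span reaches from the median; it is the shift's spread that the margin measures: how near either level comes to the true value is another matter. For this step the rule yields -43.0 kcal/mol plus 5.1 kcal/mol, that is -37.9 kcal/mol; the calculation at B3LYP-D3(BJ)/def2-TZVP has -35.3 kcal/mol, a gap of 2.6 kcal/mol, outside the margin. On the same geometries the more reliable ωB97M-V/def2-TZVP gives this step a reaction energy of -47.5 kcal/mol.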